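`CC[C@@:5]1(c2cc(F)cc(F)c2)[CH2:6][C:4](=O)[O:2]1>>CC[C:5](c1cc(F)cc(F)c1)=[CH2:6].O=[C:4]=[O:2]`

`CC[C@@:5]1(C2CCCC2)[CH2:6][C:4](=O)[O:2]1>>CC[C:5](C1CCCC1)=[CH2:6].O=[C:4]=[O:2]`

Each of the two reactions drawn here, read from left to right, is a loss of carbon dioxide from a beta-lactone ([2+2] cycloreversion to an alkene).

One group separates the two structures: the 3,5-difluorophenyl member carries a benzene ring with a fluorine on each of the two meta positions, and the cyclopentyl member carries a saturated five-membered carbon ring in the same place. The rest of the drawing is common to both. Each starting molecule is built on a four-membered ring of three carbons and one oxygen. Walking round that ring from the ring oxygen O2, you reach the carbonyl carbon C4, then the methylene carbon C6, then the fully substituted carbon C5, which is bonded back to O2. C5 is a stereocentre and also carries an ethyl group. The changed group stands directly on C5, an atom in the ring that gives up its bond to oxygen in this reaction. Two bonds break, C6-C4 and C5-O2, and they cut the ring into two fragments. C6-C5 rises to a double bond. O2-C4 rises to a double bond as well. One product is carbon dioxide, made of C4, O2 and the carbonyl oxygen. The other is an alkene with a bare methylene end at C6, and its C5 end holds the ethyl group and the changed group. The stereocentre is gone in that alkene.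

No lower barrier is named where the two lie within 1.0 kcal/mol; a barrier means, for both members, the height above the reactant at its lowest located minimum; the geometries come from B3LYP-D3(BJ)/def2-SVP for both kinds of energy, the harmonic frequencies from the same level; every barrier below is computed at B3LYP-D3(BJ)/def2-SVP in the gas phase; to get the zero-point-corrected energy, the harmonic vibrations' zero-point energy is added to the electronic energy.

In electronic energy one finds a barrier of 34.0 kcal/mol for the 3,5-difluorophenyl member and of 31.9 kcal/mol for the cyclopentyl member; the cyclopentyl member's is the lower by 2.1 kcal/mol.

The barriers in the zero-point-corrected energy are 31.8 kcal/mol for the 3,5-difluorophenyl member and 29.5 kcal/mol for the cyclopentyl member: the two lie 2.3 kcal/mol apart, and the cyclopentyl member has the lower barrier.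

The barriers move by -2.2 kcal/mol for the 3,5-difluorophenyl member and by -2.4 kcal/mol for the cyclopentyl member between electronic energy and the zero-point-corrected energy; the gap between the two, counted as the cyclopentyl member's barrier less the 3,5-difluorophenyl member's, changes from -2.1 kcal/mol to -2.3 kcal/mol, by 0.2 kcal/mol.

Over 196 counted pairs, made of 106 reactions of this class, by size, the median move is 2.5 kcal/mol for a barrier and 0.2 kcal/mol for a gap, and eight gaps of ten move by 0.3 kcal/mol or less; of the 151 pairs whose gap is called in electronic energy, the order in the zero-point-corrected energy is the same in 145, the reverse in none and too close to call in 6; the count takes in this pair too.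

Turning to a further pair of the class, the gap in the zero-point-corrected energy is usually found within 0.3 kcal/mol of the gap in electronic energy; the barriers themselves move at least twice as far: 2.5 kcal/mol in the median against 0.2 kcal/mol; none of these numbers says how accurate the harmonic treatment is.

Worked on this pair: a move of 0.2 kcal/mol, within the allowance of 0.3 kcal/mol; the pair's order holds: the cyclopentyl member has the lower barrier in electronic energy and in the zero-point-corrected energy.

How often such an estimate holds was counted on some computed cases of the class; for further cases it may hold less often.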